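Step as drawn: `c1cc(C2OCCO2)[c:2]([N:7]=[N+:8]=[N-:6])[n:3]c1>>c1cc(C2OCCO2)[c:2]2[n:7][n:8][n:6][n:3]2c1`. As drawn, from left to right, this step is an azide-tetrazole ring closure.

On C2 of the pyridine ring sits the azide group, bound through N7. N8 is its central nitrogen, with the formal plus charge, and N6 is its end nitrogen, with the formal minus charge. N3 is the ring nitrogen directly beside C2, with two ring bonds and no substituent. The ring carbon on the other side of C2 bears a cyclic acetal: a dioxolane ring, joined through the carbon that holds both its oxygens. The reactant, `[N-]=[N+]=Nc1ncccc1C1OCCO1`, is an open azide on a pyridine that carries this acetal.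

The product, `c1cc(C2OCCO2)[c:2]2[n:7][n:8][n:6][n:3]2c1`, is a bicycle: a six-membered ring fused to a five-membered ring of four nitrogens and one carbon. It is drawn with no formal charges. The one new bond is N3-N6, which closes the tetrazole ring through C2, N7, N8, N6 and N3. No bond is drawn as broken. N3 now has three ring bonds and bears the link to N6. C2 and N3 are the two atoms shared by both rings.

A reaction energy is the difference between the reactant and the product, each at its lowest located minimum; the two levels differ in how the energy is computed, not in the structures: the geometries are those of B3LYP-D3(BJ)/def2-SVP; all energies are electronic energies in the gas phase. At M06-2X/def2-TZVP this step's reaction energy is -3.5 kcal/mol; at ωB97M-V/def2-TZVP it is -6.1 kcal/mol: the reaction energy shifts by -2.6 kcal/mol. Over 401 counted steps of this class, the median shift is -2.4 kcal/mol and eight of ten fall between -2.9 kcal/mol and -2.2 kcal/mol; among those counted, this step lies inside that span. For a further step in this class, the estimate of the reaction energy at ωB97M-V/def2-TZVP is the value at M06-2X/def2-TZVP less 2.4 kcal/mol, allowing 0.5 kcal/mol, as far as that span reaches from the median; the margin is on the shift between the two levels alone, not on how accurate either level is. On this step: -3.5 kcal/mol less 2.4 kcal/mol gives -5.9 kcal/mol, where ωB97M-V/def2-TZVP gives -6.1 kcal/mol; the two values lie 0.2 kcal/mol apart, inside the margin.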